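Question: which bonds are broken and which are made in `C[C:6]1=[C:7](C(F)(F)F)[C@H:8]2[O:1][C:9](=O)[C@:4]1(Cl)[CH:11]=[CH:2]2>>O=[C:9]=[O:1].C[c:6]1[c:4](Cl)[cH:11][cH:2][cH:8][c:7]1C(F)(F)F`, and what is each molecule on the two sides?

The step drawn here, read from left to right, is a retro-Diels-Alder loss of carbon dioxide from the bicyclic adduct of a 2-pyrone and an alkyne.

Two bonds have to break, C4-C9 and C8-O1. Every pair of atoms bonded on the product side is already bonded on the left, and what is new there is bond order. The reactant, `C[C:6]1=[C:7](C(F)(F)F)[C@H:8]2[O:1][C:9](=O)[C@:4]1(Cl)[CH:11]=[CH:2]2`, is a bicycle with C4 and C8 as its bridgeheads, and these two carbons are also its stereocentres. Three bridges of two atoms each join them: C6 and C7, double-bonded to each other; C11 and C2, also double-bonded to each other; and C9 and O1, where C9 carries a carbonyl oxygen. A chlorine atom sits at C4 and a hydrogen atom at C8. C6 bears a methyl group and C7 a trifluoromethyl group.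

On the right, O1-C9 rises to a double bond, and C9 with its two oxygens is the carbon dioxide molecule, `O=[C:9]=[O:1]`. The other product, `C[c:6]1[c:4](Cl)[cH:11][cH:2][cH:8][c:7]1C(F)(F)F`, is a benzene ring closed through C4, C6, C7, C8, C2 and C11, with its chlorine atom, methyl group and trifluoromethyl group on three neighbouring carbons. C4-C11, C4-C6, C2-C8 and C8-C7 gain double-bond character in this ring, and C11-C2 and C6-C7, each drawn double on the left, become bonds of the same ring.

By reaction energy is meant the difference between the separate, relaxed molecules of the two sides; all energies are electronic energies in the gas phase; the geometries come from B3LYP-D3(BJ)/def2-SVP and stay the same at both levels. From B3LYP/def2-SVP to B3LYP-D3(BJ)/def2-SVP this step's reaction energy goes from -56.2 kcal/mol to -50.1 kcal/mol: a shift of +6.1 kcal/mol. Among the 367 steps counted for this class, the shift has its median at +5.7 kcal/mol; +5.4 kcal/mol to +6.4 kcal/mol holds eight of ten; this step is among those counted and lies inside that span. With a further step of this class in hand, add 5.7 kcal/mol to the value at B3LYP/def2-SVP, and the result estimates that step's reaction energy at B3LYP-D3(BJ)/def2-SVP, with a margin of 0.7 kcal/mol, that span's farthest reach from its median; that margin is on the change of level alone. For this step the rule yields -56.2 kcal/mol plus 5.7 kcal/mol, that is -50.5 kcal/mol, against -50.1 kcal/mol at B3LYP-D3(BJ)/def2-SVP; the two values lie 0.4 kcal/mol apart, inside the margin.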